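A: Two allyl ethers on a benzene ring, drawn with labels: `CC(=O)Nc1c[cH:12][cH:9][cH:1][c:2]1[O:8][CH2:4][CH:7]=[CH2:3]>>CC(=O)NC1=C[CH:12]=[CH:9][C@@H:1]([CH2:3][CH:7]=[CH2:4])[C:2]1=[O:8]` for the acetamido member and `c1[cH:12][cH:9][cH:1][c:2]([O:8][CH2:4][CH:7]=[CH2:3])[c:11]1C1OCCO1>>C1=[C:11](C2OCCO2)[C:2](=[O:8])[C@@H:1]([CH2:3][CH:7]=[CH2:4])[CH:9]=[CH:12]1` for the 1,3-dioxolan-2-yl member. In both, C2 carries O8, and O8 carries the chain C4, C7, C3. C1, next to C2 on one side, bears only hydrogen. The varied group stands on the other neighbour of C2, the carbon labelled C11 in the second member. It sits on neither end of a bond that forms or breaks.

B: Which bonds must change?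

A: C1-C3 forms and O8-C4 breaks. C2-O8 rises to a double bond, C4-C7 rises to a double bond, and C7-C3 drops to a single bond. At the transition state six labelled atoms make a ring, C1, C2, O8, C4, C7 and C3, in a chair.

B: What would one look for from the structures alone?

A: The forecaster reasoned that O8 would be turning into a carbonyl oxygen at the transition state. It argued that the hydrogen on the amide nitrogen would bind to O8 more tightly there than in the reactant. The forecaster mistakenly expected the nitrogen lone pair to conjugate with the new carbonyl at C2; with the nitrogen on the α carbon, the lone pair can donate into the ring's diene but not into that carbonyl. The 1,3-dioxolan-2-yl group should offer neither that hydrogen nor that supposed conjugation. The forecaster concluded that the acetamido member would have the lower barrier, and it guessed a size for the gap.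

B: The barriers, then.

A: Here the level is ωB97M-V/def2-TZVP//B3LYP-D3(BJ)/def2-SVP in the gas phase, energies are told in electronic energy and a barrier is measured from the reactant at its lowest located minimum, save where something else is named. The calculation finds that the barrier in electronic energy above the reactant at its lowest located minimum at ωB97M-V/def2-TZVP//B3LYP-D3(BJ)/def2-SVP in the gas phase of the 1,3-dioxolan-2-yl member lies 1.2 kcal/mol above that of the acetamido member. On the order of the two members, the blind forecast that the acetamido member would have the lower barrier holds: the barrier in electronic energy above the reactant at its lowest located minimum at ωB97M-V/def2-TZVP//B3LYP-D3(BJ)/def2-SVP in the gas phase for the 1,3-dioxolan-2-yl member, 37.2 kcal/mol, is higher than that for the acetamido member, 36.0 kcal/mol. The blind forecast of 2.5 kcal/mol for the gap by which the acetamido member would lie below the other, both barriers taken in electronic energy above the reactant at its lowest located minimum at ωB97M-V/def2-TZVP//B3LYP-D3(BJ)/def2-SVP in the gas phase, came out 1.3 kcal/mol too large, which counts as a hit.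

B: Now each transition state. The changed group sits beside C2, and C2 carries O8. How far have O8-C4 and C1-C3 come in each member?

A: The charges are IAO charges and the bond orders are of Wiberg's kind, in the IAO basis, at B3LYP-D3(BJ)/def2-SVP. O8-C4 is further along than C1-C3 at the transition state of the acetamido member. At the transition state of the 1,3-dioxolan-2-yl member, O8-C4 is further along than C1-C3. Set side by side, the two members are about the same in the share of its change in bond order that C1-C3 has made, the share of its change in bond order that O8-C4 has made, the charge on C1, the charge on O8, the charge on C4 and the charge on C3, all at the transition state.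

B: Where does the saddle point stand on the path?

A: The transition state is central in both members.

B: And where does each step end?

A: Each ends at its dienone, `C=CC[C@@H]1C=CC=C(NC(C)=O)C1=O` and `C=CC[C@H]1C=CC=C(C2OCCO2)C1=O`, and the reaction energy in electronic energy between the reactant and the product, each at its lowest located minimum at ωB97M-V/def2-TZVP//B3LYP-D3(BJ)/def2-SVP in the gas phase for the acetamido member, 5.1 kcal/mol, is lower than that for the 1,3-dioxolan-2-yl member, 7.7 kcal/mol.

B: One last pair: the barriers from the geometry optimisations?

A: There the barrier in electronic energy above the reactant at its lowest located minimum at B3LYP-D3(BJ)/def2-SVP in the gas phase for the acetamido member, 29.4 kcal/mol, and that for the 1,3-dioxolan-2-yl member, 29.7 kcal/mol, are about the same.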